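Student: A silyl azide and an aryl alkyne can close a five-membered ring in two orientations; which orientation has the lower barrier, and by how much?

Tutor: Start with the drawings. The azide is `C[Si](C)(C)[N:8]=[N+:9]=[N-:7]`. The trimethylsilyl group sits on N8, N9 stands in the middle of the chain, and N7 is the bare terminal nitrogen. The alkyne is `Clc1cccc([C:1]#[CH:4])c1`. C1 carries the meta-chlorophenyl ring, and C4 carries only a hydrogen.

Each end of the azide has to bond to one end of the triple bond, and that gives a fork. On the path named substituted carbon at substituted nitrogen, drawn as `C[Si](C)(C)[N:8]=[N+:9]=[N-:7].Clc1cccc([C:1]#[CH:4])c1>>C[Si](C)(C)[n:8]1[n:9][n:7][cH:4][c:1]1-c1cccc(Cl)c1`, N8-C1 forms and N7-C4 forms. In the product `C[Si](C)(C)n1nncc1-c1cccc(Cl)c1`, the trimethylsilyl group and the aryl ring stand on neighbouring ring atoms. On the path named substituted carbon at terminal nitrogen, drawn as `C[Si](C)(C)[N:8]=[N+:9]=[N-:7].Clc1cccc([C:1]#[CH:4])c1>>C[Si](C)(C)[n:8]1[n:9][n:7][c:1](-c2cccc(Cl)c2)[cH:4]1`, N8-C4 forms and N7-C1 forms. In the product `C[Si](C)(C)[n:8]1[cH:4][c:1](-c2cccc(Cl)c2)[n:7][n:9]1`, the silyl group stands next to the ring carbon bearing hydrogen, and the aryl ring stands next to N7.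

What might one reason from these drawings alone? The forecaster mistakenly reasoned that N7 would carry the larger share of the azide's nucleophilic character, which in fact lies on the substituted nitrogen, N8. It argued, probably wrongly, that C1 would be the better acceptor site because the chlorophenyl ring should stabilise developing charge there; stabilising negative charge on C1 would instead favour nucleophilic attack at C4. From these premises, the forecaster judged that pairing N7 with C1 would be the better electronic match. The forecaster thought that the silyl group and the aryl ring would sit side by side on the other path, and it thought that the silicon methyls would press on the ortho hydrogens of the ring. The forecaster expected that the substituted carbon at terminal nitrogen path would have the lower barrier, and it expected a clear gap between the two.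

Now for the energies: the level is ωB97M-V/def2-TZVP//B3LYP-D3(BJ)/def2-SVP in the gas phase, the energies are given in electronic energy and a barrier is counted from the separated molecules, unless something else is named. On the order of the two barriers, the blind forecast that the substituted carbon at terminal nitrogen path would have the lower barrier does not hold: the barrier in electronic energy above the separated molecules at ωB97M-V/def2-TZVP//B3LYP-D3(BJ)/def2-SVP in the gas phase on the substituted carbon at substituted nitrogen path, 20.1 kcal/mol, is lower than that on the substituted carbon at terminal nitrogen path, 22.2 kcal/mol. The blind forecast of 1.5 kcal/mol for the gap by which the substituted carbon at terminal nitrogen path would lie below the other, both barriers taken in electronic energy above the separated molecules at ωB97M-V/def2-TZVP//B3LYP-D3(BJ)/def2-SVP in the gas phase, came out 3.6 kcal/mol too large.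

Stated as one gap, the barrier in electronic energy above the separated molecules at ωB97M-V/def2-TZVP//B3LYP-D3(BJ)/def2-SVP in the gas phase of the substituted carbon at substituted nitrogen path lies 2.1 kcal/mol below that of the substituted carbon at terminal nitrogen path. The substituted carbon at substituted nitrogen path is favoured over the substituted carbon at terminal nitrogen path, of the paths computed.

What do the two transition states look like? Before we compare them, note that bond orders are Wiberg bond orders in the IAO basis and charges are IAO charges, at B3LYP-D3(BJ)/def2-SVP. The transition state is early in both paths. The two paths are about the same in the mean share of their change in bond order that the two forming bonds have made, the charge on N8, the charge on N7 and the synchronicity, all at the transition state. At the transition state of the substituted carbon at terminal nitrogen path, N8-C4 and N7-C1 are about equally far along.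

Now look at the two alkyne carbons, where the paths can be set side by side. One transition state has C4 with a charge of -0.18 e at the transition state of the substituted carbon at terminal nitrogen path and C1 with a charge of -0.06 e. The other has C4 with a charge of -0.20 e at the transition state of the substituted carbon at substituted nitrogen path and C1 with a charge of -0.02 e.

Turning from the transition states to the two products, the reaction energy in electronic energy between the separate, relaxed molecules of the two sides at ωB97M-V/def2-TZVP//B3LYP-D3(BJ)/def2-SVP in the gas phase on the substituted carbon at terminal nitrogen path, -68.8 kcal/mol, is lower than that on the substituted carbon at substituted nitrogen path, -66.5 kcal/mol. With the method used for the geometries, the barrier in electronic energy above the separated molecules at B3LYP-D3(BJ)/def2-SVP in the gas phase on the substituted carbon at substituted nitrogen path, 13.5 kcal/mol, is lower than that on the substituted carbon at terminal nitrogen path, 16.9 kcal/mol.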